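Which groups sit on the reacting atoms of this step, and on the atoms next to them? The reaction as drawn is `C/[N:7]=[CH:9]/[CH:8]=[CH:6]\[O:4][C:2](=O)N1CCOCC1>>C[N:7](/[CH:9]=[CH:8]\[CH:6]=[O:4])[C:2](=O)N1CCOCC1`.

The atoms at the drawn changes are N7, C2 and O4. In the reactant, C2 is bonded to O4, to a doubly bonded oxygen and to the ring nitrogen of a morpholine. O4 is bonded to C2 on one side and to C6 on the other. C6 carries one hydrogen and a double bond to C8. N7 bears a methyl group and a double bond to C9. C9 and C8 each carry one hydrogen, and a single bond joins them. The reactant is therefore an open chain running from O4 through C6, C8 and C9 to N7, with the carbonyl carbon C2 on the oxygen end and the methyl group on the nitrogen end.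

As drawn, from left to right, this step is a 1,5-shift of an acyl group from oxygen to nitrogen.

Which bonds form and which break? N7-C2 forms and O4-C2 breaks. Neither the methyl group on N7 nor the morpholine ring takes part in these drawn changes.

What does the migrating group keep? C2 keeps its doubly bonded oxygen and its bond to the morpholine nitrogen on both sides of the reaction. In the product, C2 stands between two nitrogens, N7 and the morpholine nitrogen, and still carries its doubly bonded oxygen.

What happens to the chain between O4 and N7? Its drawn double bonds change places. N7-C9 drops to a single bond. C9-C8 rises to a double bond. C8-C6 drops to a single bond. C6-O4 rises to a double bond.

What stands at the two ends of the product's chain? N7 is now bonded to three carbons: the methyl carbon, C9 and C2. At the other end, O4 is bonded to C6 alone, by a double bond, and C6 carries one hydrogen, which makes that end an aldehyde. No atom enters or leaves in the step, and the chain stays open, with the morpholine as the one ring in both drawn molecules.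

How far a bond has come means the share that it has made of its change in Wiberg bond order between the path's two ends; energies are electronic, at B3LYP-D3(BJ)/def2-SVP, in the gas phase, counted from the minimum at the reactant end of the path. This step's barrier is 14.5 kcal/mol and its reaction energy -8.9 kcal/mol. The saddle point has N7-C2 at 1.86 Å (bond order 0.43) and O4-C2 at 1.56 Å (bond order 0.66).

On the mean the two forming and breaking bonds have come 38% of their way at the saddle point; the 35 steps of its class computed alike show a median of 37%, eight of ten between 31% and 41%: this step lies inside that span. These steps split at their median reaction energy, -6.4 kcal/mol: the more downhill half has its saddle points at a median of 35%, the other half at 37%: in this class the bonds have come less far at the saddle points of the more downhill steps; this step is of the more downhill half. Its class beside two others computed alike, in the order of their median reaction energies; each gives that median and the median of how far the bonds have come at the saddle points: a 1,3-dipolar cycloaddition of an azide to an alkyne, 204 steps: -66.6 kcal/mol, 22%; an uncatalysed four-centre hydrosilylation of carbon dioxide, 44 steps: -12.1 kcal/mol, 49%; this step's class, 35 steps: -6.4 kcal/mol, 37%. Within 6 points of the median of this step's class: there lie eight of ten or more of its steps, and so much a next step of the class has to allow for; less far the more downhill that next step is.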